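What could the forecaster see? It had the structures, the bonds that change, the level and the medium. It had no number from the calculation. I start where it started, with the drawing.

The reaction as drawn is `C/[CH:1]=[N:5]\[C:8](C)(N)[NH2:9]>>C[C@@H:1](/[N:5]=[C:8](/C)N)[NH2:9]`.

I read the left side. C1 carries a methyl group, one hydrogen and a double bond to N5. N5 has a single bond to C8. C8 carries a methyl group, an amino group and N9, which is a second amino group.

Now the right side. N9 sits on C1. C1 now has single bonds to N5, N9 and its methyl group. C8 keeps its methyl group and its other amino group, and it has a double bond to N5.

So I can list the changes. N9-C1 forms. C8-N9 breaks. C1-N5 drops to a single bond. C8-N5 rises to a double bond. The amino group has moved from one carbon to the other, across N5. That much is fixed by the drawing, and I go on to the reasoning.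

The forecaster reasoned that the lone pair of N9 would attack C1. It reasoned that the lone pair on N5 would push into C8 and expel N9. It pictured C1, N5, C8 and N9 in one four-membered ring at the transition state. It thought such a small ring should cost energy. It argued that the lone pairs on N5 and on the other amino group should ease the developing positive character at C8. It judged that N9 should be a good nucleophile toward C1. The forecaster concluded that the barrier should weigh that cost against that help.

Then the geometry. The forecaster assumed a concerted shift. It expected N9 to sit roughly midway between the two carbons. It expected both partial bonds to be long and comparable, with N9-C1 a little longer than C8-N9. It reasoned that the exothermicity should pull the transition state somewhat toward the reactant side. It judged the transition state central, with bond making and bond breaking roughly in step.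

That is the forecast. I turn to the calculation now, one item at a time.

I need the convention for energies: energies are given in electronic energy at ωB97M-V/def2-TZVP//B3LYP-D3(BJ)/def2-SVP in the gas phase, unless something else is named, and a barrier is counted from the minimum at the reactant end of the path.

I start with the two ends of the path. Between them stands a reaction energy of -14.4 kcal/mol in electronic energy between the minima at the two ends of the path at ωB97M-V/def2-TZVP//B3LYP-D3(BJ)/def2-SVP in the gas phase.

I note that and go on to the climb. For this shift the calculation gives a 52.2 kcal/mol barrier in electronic energy above the minimum at the reactant end of the path at ωB97M-V/def2-TZVP//B3LYP-D3(BJ)/def2-SVP in the gas phase. The blind forecast of 32.0 kcal/mol for the barrier in electronic energy above the minimum at the reactant end of the path at ωB97M-V/def2-TZVP//B3LYP-D3(BJ)/def2-SVP in the gas phase lies 20.2 kcal/mol under the calculated value.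

Next, the saddle point itself. The optimised structure has a single imaginary frequency of 526i cm-1.

I take the new bond. The path closes with N9-C1 measuring 1.48 Å at the product end of the path. Then comes N9-C1 measuring 1.81 Å at the transition state. The forecast of 2.08 Å for N9-C1 is 0.27 Å longer than the calculated value.

Now the old bond. The path opens with C8-N9 measuring 1.46 Å at the reactant end of the path. Then comes C8-N9 measuring 1.59 Å at the transition state. The forecast of 1.98 Å for C8-N9 is 0.39 Å longer than the calculated value.

Lengths are done. I move on to the electronic picture, and I fix the terms: bond orders are Wiberg bond orders in the IAO basis and charges are IAO charges, at B3LYP-D3(BJ)/def2-SVP.

I look at the migrating atom. The path opens with N9 with a charge of -0.56 e at the reactant end of the path, and the saddle point has N9 with a charge of -0.40 e at the transition state. The carbon that receives it is next. The path opens with C1 with a charge of 0.06 e at the reactant end of the path, and the saddle point has C1 with a charge of 0.20 e at the transition state.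

Now the bonds in the ring. The saddle point carries a bond order of 0.58 for N9-C1 and a bond order of 0.82 for C8-N9. The other two ring bonds carry a bond order of 1.31 for C1-N5 and a bond order of 1.08 for C8-N5.

How far has each bond come? N9-C1 stands at 59% of its change in bond order, and C8-N9 stands at 18% of its change in bond order. The forecast that bond making and bond breaking would be roughly in step does not hold: bond making runs ahead. The two forming and breaking bonds have made 39% of their change in bond order on average.

The imaginary mode is the last thing I check. Of the stretching of the two forming and breaking bonds in the imaginary mode, N9-C1 makes up 98%. The path runs in two stages through a single transition state, with no minimum between them.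

One question remains, the look of the transition state: the blind forecast that the transition state would be central does not hold: the saddle point is early.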